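The question is how high the barrier of the step `C[Se@:1](=[O:7])[CH2:8]/[CH:3]=[CH:5]/C1OCCO1>>C[Se:1][O:7][C@@H:5](C1OCCO1)[CH:3]=[CH2:8]` lies and what its transition state looks like.

The forecaster could see the structures, the bonds that change, the level and the medium, and it could see no number of the calculation. The step drawn here, read from left to right, is a [2,3]-sigmatropic rearrangement of an allylic sulfoxide or selenoxide (the Mislow-Evans type).

In the reactant, Se1 carries a methyl group, the oxygen O7 and the methylene carbon C8. C8 is joined to C3, C3 is double-bonded to C5, and C5 bears a dioxolane ring. In the product, O7 links Se1 to C5, and C3 is double-bonded to the terminal carbon C8. As drawn, C5-O7 forms and C8-Se1 breaks. C3-C8 rises to a double bond, and C5-C3 drops to a single bond, as does Se1-O7.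

The forecaster pictured Se1, O7, C5, C3 and C8 as a five-membered cyclic transition state. The forecaster reasoned that O7 was nucleophilic and that the carbon-selenium bond was weak and long. The forecaster judged the dioxolane ring on C5 to be mildly electron-withdrawing, and it expected a slightly raised barrier from that. From these points the forecaster inferred a value for the free-energy barrier. The forecaster expected C5-O7 to stay somewhat long at the transition state because the oxygen would still be tied to selenium. It expected C8-Se1 to be stretched at that point. The forecaster reasoned that a strong carbon-oxygen bond would replace a weak carbon-selenium bond, and it concluded that the step would release energy. The forecaster concluded that the transition state would be early because the bond breaking would be only partly advanced and the new bond still long.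

The setting, unless another is named: free energy (harmonic, 1 M), ωB97M-V/def2-TZVP//B3LYP-D3(BJ)/def2-SVP, the gas phase, with a barrier measured from the minimum at the reactant end of the path. For the climb from the selenoxide, the calculation gives a barrier that comes to 17.3 kcal/mol above the minimum at the reactant end of the path, in free energy (harmonic, 1 M) at ωB97M-V/def2-TZVP//B3LYP-D3(BJ)/def2-SVP in the gas phase. The blind forecast of 17.0 kcal/mol for the barrier in free energy (harmonic, 1 M) above the minimum at the reactant end of the path at ωB97M-V/def2-TZVP//B3LYP-D3(BJ)/def2-SVP in the gas phase came out 0.3 kcal/mol too low, which counts as a hit. The step as a whole comes to a -14.8 kcal/mol reaction energy between the minima at the two ends of the path, in free energy (harmonic, 1 M) at ωB97M-V/def2-TZVP//B3LYP-D3(BJ)/def2-SVP in the gas phase. The path runs in one stage.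

Next come the geometries of the two bonds drawn as changing. The optimised reactant has C8-Se1 measuring 2.05 Å at the reactant end of the path, and the optimised saddle point has C8-Se1 measuring 2.54 Å at the transition state. The forecast of 2.45 Å for C8-Se1 came out 0.09 Å too short, which counts as a hit. On the side of the new bond, the product has C5-O7 measuring 1.43 Å at the product end of the path, and the saddle point has C5-O7 measuring 2.14 Å at the transition state. The forecast of 2.05 Å for C5-O7 came out 0.09 Å too short, which counts as a hit.

What remains is the electronic look of the saddle point. Charges are IAO charges and bond orders are Wiberg bond orders in the IAO basis, at B3LYP-D3(BJ)/def2-SVP. The charges on selenium are 1.08 e on Se1 at the reactant end of the path and 0.74 e on Se1 at the transition state. For the methylene carbon the pair is -0.39 e on C8 at the reactant end of the path and -0.28 e on C8 at the transition state.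

The saddle point carries a bond order of 0.31 for C5-O7 and a bond order of 0.40 for C8-Se1. The other bonds of the ring carry a bond order of 1.44 for C3-C8, a bond order of 1.48 for C5-C3 and a bond order of 1.15 for Se1-O7.

How far along the path does this structure stand? C5-O7 has made 33% of its change in bond order, and C8-Se1 has made 50% of its change in bond order. The two forming and breaking bonds have made 41% of their change in bond order on average, with a synchronicity of 0.79 at the transition state. The blind forecast that the transition state would be early does not hold: the saddle point is central.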